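In `C=C[C:6]#[N+:1][O-:5].C/[CH:7]=[N:4]/C>>C=C[C:6]1=[N:1][O:5][C@H:7](C)[N:4]1C`, a vinyl group sits on C6 of the nitrile oxide, next to the N1 and O5 that carry its formal charges, and the imine has a methyl group on each of its reacting atoms, C7 and N4, with a hydrogen also on C7. As drawn, from left to right, this step is a 1,3-dipolar cycloaddition of a nitrile oxide to an imine. Two bonds form: C6-N4 links the nitrile oxide carbon to the imine nitrogen, and O5-C7 links the oxide oxygen to the imine carbon. The N4-C7 double bond drops to a single bond, and the triple bond C6-N1 becomes a double bond. The new ring has five atoms, with no formal charge left on N1 or O5. C7 is now a stereocentre, drawn as one configuration, and N4 is bonded to three carbons. Electronic energies in the gas phase, barriers from the separated molecules; both levels on geometries from B3LYP-D3(BJ)/def2-SVP. This step's barrier is 4.8 kcal/mol at B3LYP-D3(BJ)/def2-SVP and 7.8 kcal/mol at B3LYP-D3(BJ)/def2-TZVP: it moves by +3.0 kcal/mol. The median move among 76 steps of its class computed alike is +3.1 kcal/mol; eight of ten moves range from +2.1 kcal/mol to +4.2 kcal/mol: this step lies inside that span. For a next step computed alike, put the B3LYP-D3(BJ)/def2-TZVP barrier at the B3LYP-D3(BJ)/def2-SVP barrier plus the class's median, allowance 1.1 kcal/mol: for eight of ten or more of the counted steps the allowance was enough. Left as it stands, this step's 4.8 kcal/mol at B3LYP-D3(BJ)/def2-SVP lies 3.0 kcal/mol from its barrier at B3LYP-D3(BJ)/def2-TZVP; once the median is added the distance is 0.1 kcal/mol (the sum: 7.9 kcal/mol): within the allowance. The 76 steps counted include this step.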